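Problem. For the step `C[C:4](=[O:1])[N:9](C)[C@H:7](C)O>>C/[C:4]([O:1][C@H:7](C)O)=[N:9]\C`, how high is the barrier above the reactant, and where does the transition state stand between the two sides? The convention for the answer is as follows. The RGD1 data set reports no path followed from this saddle point at a DFT level; it assigned the saddle point to this reaction with a trained classifier. The saddle point and the energies are the set's: electronic energies at B3LYP-D3/TZVP in the gas phase, each side as the set optimised it. Ours, at B3LYP-D3(BJ)/def2-SVP on the set's geometries, are the bond orders (Wiberg, IAO basis) and the IAO charges.

Solution. In the reactant, C7 carries a hydroxyl group and a methyl group and is bonded to the amide nitrogen N9. In the product, the same carbon is bonded to O1, the former carbonyl oxygen. Between the two drawings C7-N9 breaks and C7-O1 forms, while N9-C4 rises to a double bond and C4-O1 drops to a single bond. The reacting atoms C4, O1, C7 and N9 make up a ring of four atoms at the saddle point.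

From the structures, the forecaster reasoned that a shift of a saturated carbon within a four-membered ring should be costly. It reasoned that the hydroxyl group on C7 could support positive charge at that carbon as the bond to nitrogen lengthens, and that this should ease the barrier. The forecaster expected both changing bonds to be stretched beyond ordinary single bonds, with the breaking bond the shorter of the two.

The geometry comes next. The saddle point shows 2.50 Å for C7-O1 and 2.34 Å for C7-N9 at the transition state. On the forming bond: the forecast of 2.12 Å for C7-O1 is 0.38 Å shorter than the calculated value. On the breaking bond: the forecast of 2.05 Å for C7-N9 is 0.29 Å shorter than the calculated value.

How far has each bond come? In bond order, C7-O1 has made 16% of its change in bond order, and C7-N9 has made 70% of its change in bond order. For the pair, on average the two forming and breaking bonds stand at 43% of their change in bond order, and this is a central transition state.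

Now the energies. The calculation gives a 59.4 kcal/mol barrier above the reactant. On this height: the blind forecast of 42.0 kcal/mol for the barrier lies 17.4 kcal/mol under the calculated value. For the two sides the calculation gives a reaction energy that comes to 11.5 kcal/mol. The way back has a 47.9 kcal/mol reverse barrier above the product.

The answer: a barrier of 59.4 kcal/mol above the reactant at B3LYP-D3/TZVP; a central transition state.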